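`Fc1cc(F)cc([C:5]([CH:2]=[C:1]=[O:7])=[O:9])c1.C[C:3]#[C:6]C`

Both reactions start from the same alkyne, `C[C:3]#[C:6]C`, and from a partner with the same reacting chain: a carbonyl carbon C5 with its oxygen O9, then C2, then C1 with its oxygen O7. The 3,5-difluorophenyl member as drawn is `Fc1cc(F)cc([C:5]([CH:2]=[C:1]=[O:7])=[O:9])c1.C[C:3]#[C:6]C>>C[c:3]1[o:9][c:5](-c2cc(F)cc(F)c2)[cH:2][c:1](=[O:7])[c:6]1C`. Two bonds form: O9 takes C3 of the alkyne, and C1 takes C6. O9-C5 drops to a single bond, C2-C1 drops to a single bond, C3-C6 drops to a double bond, and C5-C2 rises to a double bond. The product `Cc1oc(-c2cc(F)cc(F)c2)cc(=O)c1C` has a six-membered ring.

That leaves one swap to look at, the group on C5. One partner carries 3,5-difluorophenyl there, and the other carries methoxymethyl, as in `COC[C:5](=[O:9])[CH:2]=[C:1]=[O:7]`. C5 forms no new bond itself; it is joined to O9, one end of a new bond. As a bench chemist I want to know three things before choosing a substrate. How high is the barrier in each member? What does the new bond at O9, right beside the swapped group, look like at the transition state? And what about the new bond at C1, at the other end of the chain?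

As for the energies, barriers are counted from the complex of the two partners; unless something else is named they are given in electronic energy, in the gas phase, at ωB97M-V/def2-TZVP//B3LYP-D3(BJ)/def2-SVP. In the calculation, from the 3,5-difluorophenyl member to the methoxymethyl member the barrier in electronic energy above the complex of the two partners at ωB97M-V/def2-TZVP//B3LYP-D3(BJ)/def2-SVP in the gas phase goes up by 2.0 kcal/mol, from 25.4 kcal/mol to 27.4 kcal/mol.

The swapped group sits on C5, and C5 is joined to O9. The next bond to ask about is O9-C3. In the optimised structures, O9-C3 at the transition state of the methoxymethyl member, 2.35 Å, is shorter than that bond at the transition state of the 3,5-difluorophenyl member, 2.40 Å. Then comes the bond at C1, two atoms along the chain from C5. Here, C1-C6 at the transition state of the methoxymethyl member, 1.95 Å, is longer than that bond at the transition state of the 3,5-difluorophenyl member, 1.87 Å.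

Distances are one measure, and bond orders are another. Bond orders are Wiberg bond orders in the IAO basis, at B3LYP-D3(BJ)/def2-SVP. Which of the two new bonds has come further in each member? At the transition state of the 3,5-difluorophenyl member, C1-C6 is further along than O9-C3, and at the transition state of the methoxymethyl member, C1-C6 is further along than O9-C3. How evenly do the two new bonds grow from one member to the other? The two members are about the same in the share of its change in bond order that O9-C3 has made and the share of its change in bond order that C1-C6 has made, all at the transition state. As for the place on the path, the transition state is early in both members.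

Both paths end at the closed ring, where the reaction energy in electronic energy between the minima at the two ends of the path at ωB97M-V/def2-TZVP//B3LYP-D3(BJ)/def2-SVP in the gas phase for the 3,5-difluorophenyl member, -50.3 kcal/mol, is lower than that for the methoxymethyl member, -49.1 kcal/mol.

Does the C1-C6 distance at the transition state go along with the barrier in this pair?

In this pair the lower barrier in electronic energy above the complex of the two partners at ωB97M-V/def2-TZVP//B3LYP-D3(BJ)/def2-SVP in the gas phase goes with the shorter C1-C6 distance at the transition state.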